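In `C1C[N:8]([CH3:2])[C:5]1=[O:6]>>C1C[N:8]=[C:5]1[O:6][CH3:2]` one bond has to form, C2-O6, and one has to break, C2-N8. The steps of one class all share one pattern of changing bonds between the same elements; in this step a carbon-oxygen bond forms, a carbon-nitrogen bond breaks, a carbon-nitrogen single bond becomes a double bond and a carbon-oxygen double bond becomes a single bond; the members are steps that start from one molecule, taken from two public data sets and computed anew. The sorting looks at the changing bonds and at which of them share an atom, at nothing beyond in the molecule; the members hold up to 10 non-hydrogen atoms.

The reactant `[CH3:2][N:8]1CC[C:5]1=[O:6]` is a lactam, its four-membered ring made up of N8, C5 and two methylene carbons. C5 is the carbonyl carbon of that ring: it is bonded to N8, to one methylene carbon and, by a double bond, to O6. N8 is bonded to the other methylene carbon and bears the methyl group, whose carbon is C2. O6 is terminal and carries no substituent in the reactant. N8 and O6 are both attached to C5, and the methyl group passes from the one to the other within a single molecule, with no partner taking part. At the saddle point the reacting atoms C2, N8, C5 and O6 form a ring of four atoms. The product `[CH3:2][O:6][C:5]1=[N:8]CC1` is a cyclic imino ether. New in it are the methoxy group on C5, made up of O6 and C2, and the double bond in the ring: N8-C5 rises to a double bond, while C5-O6 drops to a single bond. N8 now bears no substituent.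

Counted from the minimum at the reactant end of the path: electronic energies, gas phase, geometries from B3LYP-D3(BJ)/def2-SVP throughout. This step's barrier is 85.4 kcal/mol at B3LYP-D3(BJ)/def2-SVP and 85.8 kcal/mol at ωB97M-V/def2-TZVP: it moves by +0.4 kcal/mol. For that change the class's median is -1.3 kcal/mol over 122 steps computed alike; eight of ten lie between -2.6 kcal/mol and +2.0 kcal/mol; this step lies inside that span. Here the allowance outweighs the class's median move, -1.3 kcal/mol; for a next step computed alike expect the barrier at ωB97M-V/def2-TZVP within 3.3 kcal/mol of its barrier at B3LYP-D3(BJ)/def2-SVP plus the class's median: of the steps counted, eight of ten or more bear that out. With nothing added this step's barriers at B3LYP-D3(BJ)/def2-SVP and at ωB97M-V/def2-TZVP lie 0.4 kcal/mol apart; with the median added the sum reads 84.1 kcal/mol and misses by 1.7 kcal/mol: within the allowance; for this one step adding the median widens the miss. The 122 steps counted include this step.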